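`CCC(=O)[C:8]1=[CH:1][O:6][C:7]1(C)C>>CCC(=O)[C:8]([CH:1]=[O:6])=[C:7](C)C`

`COC(=O)c1ccc([C:8]2=[CH:1][O:6][C:7]2(C)C)cc1>>COC(=O)c1ccc([C:8]([CH:1]=[O:6])=[C:7](C)C)cc1`

One class holds both reactions shown: taken from left to right as drawn, either one is a four-electron ring opening of a 2H-oxete.

The propanoyl member and the 4-(methoxycarbonyl)phenyl member share one reacting core. The left-hand side of each holds a four-membered ring of C8, C1, O6 and C7, with a double bond between C8 and C1. C7 carries two methyl groups, and C1 carries one hydrogen. The right-hand side of each holds an open chain: C1 is now an aldehyde carbon attached to C8, and C8 is doubly bonded to C7, which ends the chain with its two methyl groups.

Both reactions change the same bonds. O6-C7 breaks, and no pair of atoms is joined on the right-hand side that was unconnected on the left-hand side. O6-C1 rises to a double bond, C8-C7 rises to a double bond, and C1-C8 drops to a single bond.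

The one group that is changed stands on C8. In the propanoyl member, C8 carries a propanoyl group, attached through its carbonyl carbon. In the 4-(methoxycarbonyl)phenyl member, C8 carries a benzene ring, attached through a ring carbon, with the ester group at the para position. On both sides of each reaction, the group is therefore attached directly to an atom whose bonds change, and it is next to C1 and C7.

Only the medium changes; the reaction energies stay electronic and at B3LYP-D3(BJ)/def2-SVP; lower means more negative or less positive, and a lower member is named only where the two differ by more than 1.0 kcal/mol; the same structures, those optimised in the gas phase, are used in both media; a reaction energy is, for both members, the difference between the reactant and the product, each at its lowest located minimum, left-hand side subtracted from right-hand side.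

For the reaction energy in the gas phase the calculation returns -16.0 kcal/mol for the propanoyl member and -18.2 kcal/mol for the 4-(methoxycarbonyl)phenyl member: the 4-(methoxycarbonyl)phenyl member is lower in reaction energy by 2.2 kcal/mol.

The propanoyl member's reaction energy in a conductor-like polarizable continuum model of toluene amounts to -16.5 kcal/mol, the 4-(methoxycarbonyl)phenyl member's to -18.2 kcal/mol; the difference comes to 1.7 kcal/mol, and the lower value belongs to the 4-(methoxycarbonyl)phenyl member.

Run the 4-(methoxycarbonyl)phenyl member's reaction forwards and the propanoyl member's backwards, on paper: the energy of that exchange is the 4-(methoxycarbonyl)phenyl member's reaction energy less the propanoyl member's.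

The propanoyl member's reaction energy shifts by -0.5 kcal/mol between the gas phase and the conductor-like model of toluene; the 4-(methoxycarbonyl)phenyl member's shifts by 0.0 kcal/mol; the difference between the two changes by 0.5 kcal/mol, from -2.2 kcal/mol to -1.7 kcal/mol.

From 264 reactions of this class 368 pairs were formed and counted: by size, reaction energies shift by 0.5 kcal/mol in the median and differences change by 0.3 kcal/mol; eight in ten differences change by no more than 0.6 kcal/mol; a lower member is named in the gas phase in 303 pairs; in the conductor-like model of toluene that member stays lower in 295, gives way in none, and the call is too close in 8; this pair is part of that count.

For one more pair from the class, take the difference as it stands in the gas phase and use that value in the conductor-like model of toluene: eight pairs out of ten stay within 0.6 kcal/mol; in 295 of the 303 ranked pairs the lower member stays the same; one reaction energy alone shifts by 0.5 kcal/mol in the median, more than the 0.3 kcal/mol of a difference but short of double; the 0.6 kcal/mol reflects how the differences scatter, not how accurate the continuum model is.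

For this pair the rule is off by 0.5 kcal/mol, a miss within the 0.6 kcal/mol that covers eight pairs in ten; in the gas phase as in the conductor-like model of toluene, the lower reaction energy belongs to the 4-(methoxycarbonyl)phenyl member.

How often such an estimate holds was counted on some computed cases of the class; for further cases it may hold less often.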